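Look at the two molecules the way the forecaster did, with nothing but the drawings. The forecaster thought of a four-centre group transfer with no intermediate. It reasoned that the formyl fragment would go to one alkene carbon and the methylamino fragment to the other. The forecaster argued that the forming and breaking bonds would have to share one small ring, which should be costly. It reasoned also that the amide bond to be broken would carry some double-bond character from the neighbouring carbonyl oxygen. What about polarity? The forecaster judged that the carbon remote from the amino group should be the nucleophilic one, so that the attachment asked for here would run against the alkene's own polarity. To the forecaster the amino group would give scant help, and the methyl group was thought to stabilise positive character only slightly. From these three points the forecaster concluded that the barrier should stand well above that of a normal polar addition. For the geometry the forecaster pictured a compact saddle point, with the amide bond expected to be stretched but still intact and the new carbon-carbon bond expected to be roughly midway. The forecaster inferred that the transition state would be central between complex and product.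

Now let us name things properly: partner A is `C[NH:7][CH:5]=O`, which bears C5 and N7, and partner B is `C/[CH:6]=[CH:3]\N`, which bears C3 and C6. The whole step reads `C/[CH:6]=[CH:3]\N.C[NH:7][CH:5]=O>>C[C@H:6]([C@H:3](N)[CH:5]=O)[NH:7]C`. You can read the bond changes straight off the drawing. C5-C3 forms, N7-C6 forms and N7-C5 breaks. The reacting atoms C5, C3, C6 and N7 make a ring of four atoms at the transition state.

Where does the saddle point sit in space? Start with the new carbon-carbon contact, for which the optimised structure has C5-C3 measuring 1.87 Å at the transition state. On that distance, the forecast of 2.05 Å for C5-C3 is 0.18 Å longer than the calculated value. Its final value is C5-C3 measuring 1.52 Å at the product end of the path. Then take the amide bond. It begins as N7-C5 measuring 1.35 Å at the reactant end of the path, and the saddle point has N7-C5 measuring 1.54 Å at the transition state. The forecast of 1.95 Å for N7-C5 is 0.41 Å longer than the calculated value. The remaining bond of the ring completes the set, and N7-C6 at the transition state, 2.09 Å, is longer than N7-C5, 1.54 Å.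

How far has each bond come? You need a convention here: bond orders are Wiberg bond orders in the IAO basis and charges are IAO charges. On that scale C5-C3 stands at 54% of its change in bond order at the transition state, while N7-C6 stands at 36% of its change in bond order. For the amide bond, N7-C5 stands at 35% of its change in bond order. You can also take the mean: the three forming and breaking bonds have made 42% of their change in bond order on average. As to where this places the saddle point on the path, the blind forecast that the transition state would be central holds: the transition state is central.

How high is the climb? One more convention before any energy: what follows is electronic energy at B3LYP-D3(BJ)/def2-SVP in the gas phase wherever nothing else is named, with each barrier counted from the complex of the two partners. Splitting the cost between the two molecules, the electronic distortion energy of partner B at B3LYP-D3(BJ)/def2-SVP in the gas phase, 20.4 kcal/mol, is smaller than that of partner A, 32.8 kcal/mol. From the complex, the calculation finds a barrier of 61.2 kcal/mol in electronic energy above the complex of the two partners at B3LYP-D3(BJ)/def2-SVP in the gas phase. Set against that figure, the blind forecast of 62.0 kcal/mol for the barrier in electronic energy above the complex of the two partners at B3LYP-D3(BJ)/def2-SVP in the gas phase lies 0.8 kcal/mol over the calculated value and counts as a hit.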